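`C[C@]1(C2CC2)C[C@H:8]2[CH:4]=[N:1][C@@H:6]1[N:7]=[N:2]2>>C[C@]1(C2CC2)C[CH:8]=[CH:4][N:1]=[CH:6]1.[N:2]#[N:7]`

`CC(=O)[C@@]1(C)C[C@H:8]2[CH:4]=[N:1][C@@H:6]1[N:7]=[N:2]2>>CC(=O)[C@@]1(C)C[CH:8]=[CH:4][N:1]=[CH:6]1.[N:2]#[N:7]`

Taken from left to right as drawn, each of the two reactions is a retro-Diels-Alder loss of dinitrogen from the bridged adduct of an azine and an alkene or allene.

The bridged frame is the same in both reactions. On the left-hand side of the cyclopropyl member and of the acetyl member stands a single bicyclic molecule with C8 and C6 as its bridgeheads. Three bridges of two atoms each join them: N2 and N7, double-bonded to each other; C4 and N1, also double-bonded to each other; and a methylene on C8 joined to a quaternary ring carbon on C6. On the right-hand side of each reaction stand two molecules: dinitrogen and a six-membered ring holding one nitrogen. Two bonds are gone: C8-N2 breaks and N7-C6 breaks. N2-N7 rises to a triple bond. C8-C4 rises to a double bond, C6-N1 rises to a double bond, and N1-C4 drops to a single bond. The one group that is changed hangs on the ring carbon bonded to C6, beside a methyl group: a cyclopropyl ring in the cyclopropyl member, an acetyl group in the acetyl member. It sits next to C6 on both sides of each reaction, and the methylene stands between its ring carbon and C8.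

Both reaction energies are defined alike: the difference between the separate, relaxed molecules of the two sides, with the left-hand side subtracted; a difference of 1.0 kcal/mol or less is too close to call; above that, the lower reaction energy is the more negative or less positive one; the reaction energies compared come from the single level B3LYP-D3(BJ)/def2-SVP, for the gas phase; reactants and products keep the structures optimised at B3LYP-D3(BJ)/def2-SVP, where their harmonic frequencies are computed as well; the zero-point-corrected energy of a molecule is its electronic energy together with what its harmonic vibrations hold at absolute zero.

For the reaction energy in electronic energy the calculation returns -30.9 kcal/mol for the cyclopropyl member and -29.5 kcal/mol for the acetyl member; the difference comes to 1.4 kcal/mol, and the lower value belongs to the cyclopropyl member.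

The cyclopropyl member's reaction energy in the zero-point-corrected energy amounts to -35.3 kcal/mol, the acetyl member's to -34.0 kcal/mol; the difference comes to 1.3 kcal/mol, and the lower value belongs to the cyclopropyl member.

Run the acetyl member's reaction forwards and the cyclopropyl member's backwards, on paper: the energy of that exchange is the acetyl member's reaction energy less the cyclopropyl member's.

As the kind of energy changes, the cyclopropyl member's reaction energy shifts by -4.4 kcal/mol, the acetyl member's by -4.5 kcal/mol; the difference between the two changes by 0.1 kcal/mol, from +1.4 kcal/mol to +1.3 kcal/mol.

For this class the count runs over 416 pairs, which draw on 385 reactions: a pair's difference changes by a median of 0.1 kcal/mol, against 4.1 kcal/mol for a reaction energy alone, both as sizes; in eight pairs out of ten the change is 0.2 kcal/mol or less; 191 pairs can be ranked in electronic energy, and in the zero-point-corrected energy the ranking is unchanged in 183, reversed in none and lost, as too close, in 8; this pair was itself counted for the class.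

If a further pair from the class is to be judged, the difference in electronic energy is kept as the estimate in the zero-point-corrected energy, with 0.2 kcal/mol either way covering eight cases out of ten; of the 191 ranked pairs the ranking survives in 183; single reaction energies are shifted at least twice as much, 4.1 kcal/mol against 0.1 kcal/mol in the median; the counts compare one setting with the other and give no verdict on the harmonic treatment.

The rule, applied to this pair, misses by 0.1 kcal/mol, within the 0.2 kcal/mol allowed; the cyclopropyl member stays the lower member, in electronic energy and in the zero-point-corrected energy.

How often such an estimate holds was counted on some computed cases of the class; for further cases it may hold less often.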